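Notes to self on this cycloaddition pair, starting from what is drawn. The dipole partner is `C1CC1[C:8]#[N+:6][O-:3]`: a cyclopropyl group sits on C8, C8 is triple-bonded to N6, and N6 carries O3, with the positive formal charge on N6 and the negative one on O3. The other partner is `CO[C:4]#[CH:7]`: a methoxy group sits on C4, C4 is triple-bonded to C7, and C7 carries a hydrogen. The dipole reacts through its two ends, C8 and O3, and each end has to find one alkyne carbon, so two orientations exist.

One branch: `C1CC1[C:8]#[N+:6][O-:3].CO[C:4]#[CH:7]>>CO[c:4]1[c:8](C2CC2)[n:6][o:3][cH:7]1`. Here C8-C4 forms and O3-C7 forms, which puts the substituted alkyne carbon on the dipole's carbon. This is the substituted carbon at carbon path, the carbon path for short, and it ends at `COc1conc1C1CC1`. Other branch: `C1CC1[C:8]#[N+:6][O-:3].CO[C:4]#[CH:7]>>CO[c:4]1[o:3][n:6][c:8](C2CC2)[cH:7]1`. Here C8-C7 forms and O3-C4 forms, which puts the substituted alkyne carbon on the dipole's oxygen. This is the substituted carbon at oxygen path, the oxygen path for short, and it ends at `CO[c:4]1[cH:7][c:8](C2CC2)[n:6][o:3]1`. Both products are five-membered rings holding O3, N6, C8, C4 and C7. On the carbon path the methoxy-bearing C4 ends up bonded to the cyclopropyl-bearing C8. On the oxygen path C4 ends up bonded to O3, and C7 is the atom joined to C8.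

The forecaster reasoned that lone-pair donation from the methoxy group would pile electron density onto C7 and leave C4 electron-poor. The forecaster assumed that C8 would be the electrophilic end of the dipole and that O3 would be its nucleophilic end. The forecaster expected that the best orbital match would pair C8 with C7 and O3 with C4. The forecaster argued that bringing C4 up to C8 would press two substituents together at one forming bond, whereas bringing C4 to the bare O3 should cost nothing. The forecaster expected that the oxygen path would have the lower barrier and that the two effects reinforcing each other would fix the size of the gap.

Energies are given in electronic energy at ωB97M-V/def2-TZVP//B3LYP-D3(BJ)/def2-SVP in the gas phase and a barrier is counted from the separated molecules, unless something else is named. Concerning the two barriers, the blind forecast that the substituted carbon at oxygen path would have the lower barrier holds: the barrier in electronic energy above the separated molecules at ωB97M-V/def2-TZVP//B3LYP-D3(BJ)/def2-SVP in the gas phase on the substituted carbon at carbon path, 15.0 kcal/mol, is higher than that on the substituted carbon at oxygen path, 12.4 kcal/mol. The blind forecast of 4.0 kcal/mol for the gap by which the substituted carbon at oxygen path would lie below the other, both barriers taken in electronic energy above the separated molecules at ωB97M-V/def2-TZVP//B3LYP-D3(BJ)/def2-SVP in the gas phase, came out 1.4 kcal/mol too large, which counts as a hit.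

Put as one gap, the barrier in electronic energy above the separated molecules at ωB97M-V/def2-TZVP//B3LYP-D3(BJ)/def2-SVP in the gas phase of the substituted carbon at carbon path lies 2.6 kcal/mol above that of the substituted carbon at oxygen path. The substituted carbon at oxygen path is favoured over the substituted carbon at carbon path, of the paths computed.

Next question: what do the two transition states look like? For the bonds, by bond order is meant the Wiberg bond order in the IAO basis, at B3LYP-D3(BJ)/def2-SVP. At both saddle points the reacting atoms form a ring of five atoms, made of C8, N6 and O3 from the dipole and C4 and C7 from the alkyne.

Take the carbon path. For the bonds it makes, C8-C4 stands at 21% of its change in bond order at the transition state of the substituted carbon at carbon path, and O3-C7 stands at 17% of its change in bond order. On average the two forming bonds stand at 19% of their change in bond order. Its saddle point also has a synchronicity of 0.88 at the transition state of the substituted carbon at carbon path.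

Same questions for the oxygen path. There, C8-C7 stands at 21% of its change in bond order at the transition state of the substituted carbon at oxygen path, and O3-C4 stands at 12% of its change in bond order. On average the two forming bonds stand at 16% of their change in bond order. Its saddle point also has a synchronicity of 0.72 at the transition state of the substituted carbon at oxygen path.

Side by side on progress, the mean share of their change in bond order that the two forming bonds have made at the transition state of the substituted carbon at oxygen path, 16%, and that at the transition state of the substituted carbon at carbon path, 19%, are about the same. On synchronicity, the synchronicity at the transition state of the substituted carbon at oxygen path, 0.72, is smaller than that at the transition state of the substituted carbon at carbon path, 0.88. The transition state is early in both paths.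

Now the far end of each path, the two ring products. The reaction energy in electronic energy between the separate, relaxed molecules of the two sides at ωB97M-V/def2-TZVP//B3LYP-D3(BJ)/def2-SVP in the gas phase on the substituted carbon at carbon path, -87.6 kcal/mol, is higher than that on the substituted carbon at oxygen path, -95.0 kcal/mol.

One last look, at the barrier pair from the level of the geometries themselves. The barrier in electronic energy above the separated molecules at B3LYP-D3(BJ)/def2-SVP in the gas phase on the substituted carbon at oxygen path, 7.8 kcal/mol, is lower than that on the substituted carbon at carbon path, 10.8 kcal/mol.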